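Bonds to make and to take down in `[CH2:1]=[S+:5][O-:3].C[C:2](C)=[CH:9]C(F)(F)F>>C[C:2]1(C)[CH2:1][S:5][O:3][C@@H:9]1C(F)(F)F`: C1-C2 forms, O3-C9 forms, C1-S5 drops to a single bond and C2-C9 drops to a single bond. Nothing breaks outright: every atom stays attached to the neighbours it starts with. Note to self: read the two partners atom by atom. The three-atom partner, `[CH2:1]=[S+:5][O-:3]`, is a chain: C1 is a methylene end doubly bonded to S5, and S5 carries O3. As drawn, S5 bears the positive formal charge and O3 the negative one. S5-O3 is drawn as a single bond on both sides of the arrow.

The other partner, `C[C:2](C)=[CH:9]C(F)(F)F`, is an alkene, with its double bond between C2 and C9. C2 carries two methyl groups and no hydrogen. C9 carries one hydrogen and the trifluoromethyl group. The two ends of the chain, C1 and O3, are the atoms that pick up new partners, and the alkene carbons are what they meet: C1 goes to C2, the carbon with the methyl groups, and O3 goes to C9, the carbon with the trifluoromethyl group. Both new bonds belong in the same step.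

Now the product, `C[C:2]1(C)[CH2:1][S:5][O:3][C@@H:9]1C(F)(F)F`. Walking round the ring from C2 gives C1, S5, O3, C9 and back to C2: a five-membered ring with sulfur and oxygen next to each other. C2 is now a quaternary carbon, with two methyl groups, C1 and C9 on it. C9 is a stereocentre, bearing hydrogen, the trifluoromethyl group, O3 and C2. The formal charges of the three-atom partner are gone from the drawn product, and S5 is a neutral sulfur with two single bonds. At the saddle point the reacting atoms form a ring of five atoms, and the transition state is exo.

Each number in a solvent rests on single points at the gas-phase geometries, in electronic energy at B3LYP-D3(BJ)/def2-SVP, and is set against the gas phase; the barrier is counted from the complex of the two partners; up to 0.5 kcal/mol counts as about the same. In the calculation the step has a barrier of 20.0 kcal/mol in the gas phase. In the conductor-like model acetonitrile lowers the barrier by 0.2 kcal/mol and toluene lowers it by 0.1 kcal/mol: both count as about the same as in the gas phase. The pairing across the ring, once more: C1 meets C2, and O3 meets C9. In SMD acetonitrile lowers the barrier by 1.4 kcal/mol and toluene lowers it by 1.0 kcal/mol. For acetonitrile SMD leaves the barrier 1.2 kcal/mol below the conductor-like model's, the larger of the two gaps between the models. The charges are IAO charges. The labelled atoms are C1, the methylene carbon; C2, the alkene carbon with the two methyl groups; C9, the alkene carbon with the trifluoromethyl group; O3, the oxygen; and S5, the sulfur; at them C1-C2 and O3-C9 form, and C1-S5 and C2-C9 drop to a single bond. Signs aside, the labelled atoms bear 0.61 e less charge at the transition state than at the reactant end of the path. In every 100 steps computed alike whose labelled atoms bear over 0.10 e less charge, signs aside, at the transition state, acetonitrile in the conductor-like model lowers the barrier in 30, raises it in 35 and leaves it about the same in 35: this step belongs to the 35 with about the same barrier; in SMD acetonitrile lowers this step's barrier. A basis as small as def2-SVP describes oxidised sulfur poorly. On the same geometries the more reliable ωB97M-V/def2-TZVP gives this step a gas-phase barrier of 28.3 kcal/mol.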